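Which bonds have to be made and broken, by atom label, is what I look for in `C[N-:4][N+:2]#[C:5]C(F)(F)F.C=[C:8]=[CH2:1]>>C=[C:8]1[N:4](C)[N:2]=[C:5](C(F)(F)F)[CH2:1]1`. The step drawn here, read from left to right, is a 1,3-dipolar cycloaddition of a nitrile imine to an alkene. On the left stand two separate molecules. One is the nitrile imine, a chain of methyl group, N4, N2 and C5, with the negative formal charge drawn on N4, the positive one on N2, and a triple bond between N2 and C5. The other is allene, three carbons in a row joined by two double bonds, with C8 as the middle carbon and C1 as one of its methylene ends. Two bonds have to be made: C5-C1 and N4-C8. The new C5-C1 bond joins the nitrile carbon to the allene end. N4-C8 closes a five-membered ring of C8, N4, N2, C5 and C1, the one molecule on the right. C1-C8 drops to a single bond. C5-N2 is drawn as a double bond on the product side, where it was triple. Both formal charges are gone from the drawing. C5 carries the trifluoromethyl group, N4 carries the methyl group, C1 is a ring methylene with two hydrogens, and C8 holds the other methylene end of the allene by a double bond outside the ring. One set of geometries, optimised at B3LYP-D3(BJ)/def2-SVP, serves both levels; each reaction energy is taken between the separate, relaxed molecules of the two sides; the comparison is of electronic energies in the gas phase. At B3LYP-D3(BJ)/def2-SVP this step's reaction energy is -88.1 kcal/mol; at B3LYP-D3(BJ)/def2-TZVP it is -79.5 kcal/mol; the shift is +8.6 kcal/mol. Within the class, over 323 counted steps, the shift has a median of +6.8 kcal/mol, eight of ten from +5.8 kcal/mol to +9.1 kcal/mol; this step, one of those counted, lies inside that span. For a further step in this class, the reaction energy at B3LYP-D3(BJ)/def2-TZVP is estimated as the one at B3LYP-D3(BJ)/def2-SVP plus 6.8 kcal/mol, give or take 2.3 kcal/mol, as far as that span reaches from the median; what the margin covers is the shift's spread among the counted steps, not the error of either level. This step by the rule: -88.1 kcal/mol plus 6.8 kcal/mol comes to -81.3 kcal/mol; at B3LYP-D3(BJ)/def2-TZVP the calculation gives -79.5 kcal/mol; the two values lie 1.8 kcal/mol apart, inside the margin. This step's reaction energy is better taken from ωB97M-V/def2-TZVP, which on the same geometries gives -90.0 kcal/mol.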